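`[CH:2]#[N+:1][NH-:3].C[C:7](C)=[CH2:9]>>C[C:7]1(C)[NH:3][N:1]=[CH:2][CH2:9]1`

`[CH:2]#[N+:1][NH-:3].C[Si](C)(C)[C:7](C)=[CH2:9]>>C[Si](C)(C)[C@@:7]1(C)[NH:3][N:1]=[CH:2][CH2:9]1`

The two reactions shown share their class: either one, taken from left to right as drawn, is a 1,3-dipolar cycloaddition of a nitrile imine to an alkene.

Same in both: the left-hand side holds the nitrile imine, a chain of C2, N1 and N3 with a formal plus charge on N1 and a formal minus charge on N3, beside an alkene whose double bond joins the methylene end C9 to C7. The right-hand side holds one molecule, a five-membered ring of N1, C2, C9, C7 and N3, with no formal charges. Two bonds form: C2-C9 and N3-C7. No bond between two atoms is gone outright. C9-C7 drops to a single bond, and C2-N1, a triple bond on the left-hand side, is a double bond on the right-hand side.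

The group that changes sits on C7. In the methyl member, C7 bears two methyl groups on the left-hand side. In the trimethylsilyl member, one of these is replaced by a trimethylsilyl group, joined to C7 through silicon. On the left-hand side, the changed group therefore sits directly on an atom whose bonds change. On the right-hand side, it is still on C7, now a ring carbon bonded to N3 and C9, so again directly on such an atom.

Lower means further towards the negative; at 1.0 kcal/mol or less apart, two reaction energies are too close to call; the structures of reactants and products were optimised once, at B3LYP-D3(BJ)/def2-SVP, and both levels use them; a reaction energy is, for both members, the difference between the separate, relaxed molecules of the two sides, left-hand side subtracted from right-hand side; neither the kind of energy nor the medium changes: each number is an electronic reaction energy in the gas phase.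

The methyl member has a reaction energy of -57.2 kcal/mol at B3LYP/def2-SVP, the trimethylsilyl member one of -55.0 kcal/mol, so that the methyl member lies 2.2 kcal/mol lower.

Taken at B3LYP-D3(BJ)/def2-SVP, the reaction energy is -63.0 kcal/mol in the methyl member's case and -62.3 kcal/mol in the trimethylsilyl member's: too close to call, the difference being 0.7 kcal/mol.

On paper, the trimethylsilyl member's reaction forwards and the methyl member's backwards add up to an exchange, whose energy is the trimethylsilyl member's reaction energy less the methyl member's.

On going from B3LYP/def2-SVP to B3LYP-D3(BJ)/def2-SVP the reaction energy of the methyl member shifts by -5.8 kcal/mol, the one of the trimethylsilyl member by -7.3 kcal/mol; with its sign, the difference is +2.2 kcal/mol before and +0.7 kcal/mol after the change, 1.5 kcal/mol apart.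

For this class the count runs over 178 pairs, which draw on 213 reactions: signs aside, the median is 7.6 kcal/mol for a reaction energy's shift and 0.6 kcal/mol for a difference's change, and 1.2 kcal/mol bounds the change in eight pairs out of ten; 124 pairs can be ranked at B3LYP/def2-SVP, and at B3LYP-D3(BJ)/def2-SVP the ranking is unchanged in 110, reversed in 2 and lost, as too close, in 12; the pairs counted for the class include this pair.

For one more pair from the class, take the difference as it stands at B3LYP/def2-SVP and use that value at B3LYP-D3(BJ)/def2-SVP: eight pairs out of ten stay within 1.2 kcal/mol; the lower member stays the lower in 110 of 124 pairs that can be ranked; one reaction energy alone shifts by 7.6 kcal/mol in the median, at least double the 0.6 kcal/mol of a difference; the 1.2 kcal/mol reflects how the differences scatter, not how accurate either level is.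

This pair: a change of 1.5 kcal/mol in the difference, outside the 1.2 kcal/mol that covers eight pairs in ten; the methyl member lies lower at B3LYP/def2-SVP, while at B3LYP-D3(BJ)/def2-SVP no lower member can be named.

How often such an estimate holds was counted on some computed cases of the class; for further cases it may hold less often.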